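Right, here is what we have on the board: `COc1ccc([C:7]2=[C:9](C)[CH2:1][S@@:5](=O)[O:6][CH2:3]2)cc1>>COc1ccc([C:7]([C:9](C)=[CH2:1])=[CH2:3])cc1.O=[S:5]=[O:6]`. Start with the ring on the left, six atoms as drawn: C7, C9, C1, S5, O6 and C3. C7 carries the para-methoxyphenyl group, C9 carries the methyl group, and those two carbons share the ring's double bond. C1 is a methylene between C9 and the sulfur S5. C3 is a methylene between C7 and the ring oxygen O6. The sulfur also bears a doubly bonded oxygen outside the ring, and it is a stereocentre as drawn.

Now we walk around the ring and compare it with the right-hand side. Two bonds break, C1-S5 and C3-O6. C1-C9 and C7-C3 each rise to a double bond, C9-C7 drops to a single bond, and O6-S5 rises to a double bond. What stands on the right is the diene and sulfur dioxide.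

The step drawn here, read from left to right, is a retro-hetero-Diels-Alder loss of sulfur dioxide from a sultine to a diene.

So what do we want to know? How high is the barrier of this step? And is that one number, or does it move with the place we count from, with the level of theory, with the medium?

We need a convention before we write any energy on the board. Unless something else is named, an energy here is an electronic energy at ωB97M-V/def2-TZVP on geometries from B3LYP-D3(BJ)/def2-SVP in the gas phase, and a barrier is counted from the reactant at its lowest located minimum. The transition state computed for this step is the exo one; the endo one lies lower in energy. The calculation puts the step at a barrier of 26.9 kcal/mol in electronic energy above the reactant at its lowest located minimum at ωB97M-V/def2-TZVP//B3LYP-D3(BJ)/def2-SVP in the gas phase.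

Now the zero of that count. One molecule goes in here, and it falls apart into two. The reactant has its lowest minimum, and the path has a minimum of its own at the reactant end, which gives us two starting points to look at. The same saddle point carries a barrier of 24.9 kcal/mol in electronic energy above the minimum at the reactant end of the path at ωB97M-V/def2-TZVP//B3LYP-D3(BJ)/def2-SVP in the gas phase.

Next we keep every geometry as it stands and change the method that supplies the energy. With the saddle point and the minima on both sides kept as optimised at B3LYP-D3(BJ)/def2-SVP, the barrier in electronic energy above the reactant at its lowest located minimum in the gas phase comes to 21.2 kcal/mol at B3LYP-D3(BJ)/def2-SVP, 20.5 kcal/mol at B3LYP-D3(BJ)/6-31G(d), 27.2 kcal/mol at PBE0-D3(BJ)/def2-SVP, 29.9 kcal/mol at ωB97X-D/def2-SVP and 26.9 kcal/mol at ωB97M-V/def2-TZVP.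

We take these one at a time against the level that built the geometries. Going from B3LYP-D3(BJ)/def2-SVP to B3LYP-D3(BJ)/6-31G(d)//B3LYP-D3(BJ)/def2-SVP, in electronic energy in the gas phase, moves the barrier, counted from the reactant at its lowest located minimum, by 0.7 kcal/mol, which counts as about the same. Then, going from B3LYP-D3(BJ)/def2-SVP to PBE0-D3(BJ)/def2-SVP//B3LYP-D3(BJ)/def2-SVP, in electronic energy in the gas phase, raises the barrier, counted from the reactant at its lowest located minimum, by 6.0 kcal/mol. And going from B3LYP-D3(BJ)/def2-SVP to ωB97X-D/def2-SVP//B3LYP-D3(BJ)/def2-SVP, in electronic energy in the gas phase, raises the barrier, counted from the reactant at its lowest located minimum, by 8.7 kcal/mol.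

That leaves the medium. We surround the molecule with a continuum, two models for each of two solvents. Going from the gas phase to a conductor-like polarizable continuum model of acetonitrile at B3LYP-D3(BJ)/def2-SVP, in electronic energy, moves the barrier, counted from the reactant at its lowest located minimum, by 0.2 kcal/mol, which counts as about the same. With the other model of that same solvent, going from the gas phase to the SMD (solvation model based on density) continuum model of acetonitrile at B3LYP-D3(BJ)/def2-SVP, in electronic energy, moves the barrier, counted from the reactant at its lowest located minimum, by 0.5 kcal/mol, which counts as about the same. Turning to the second solvent, going from the gas phase to a conductor-like polarizable continuum model of toluene at B3LYP-D3(BJ)/def2-SVP, in electronic energy, moves the barrier, counted from the reactant at its lowest located minimum, by 0.1 kcal/mol, which counts as about the same. And with its other model, going from the gas phase to the SMD (solvation model based on density) continuum model of toluene at B3LYP-D3(BJ)/def2-SVP, in electronic energy, moves the barrier, counted from the reactant at its lowest located minimum, by 0.5 kcal/mol, which counts as about the same.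

Where does the step lead us? The path ends with a 4.2 kcal/mol reaction energy in electronic energy between the minima at the two ends of the path at ωB97M-V/def2-TZVP//B3LYP-D3(BJ)/def2-SVP in the gas phase. The same path shows a 6.9 kcal/mol reaction energy in electronic energy between the minima at the two ends of the path at B3LYP-D3(BJ)/def2-SVP in the gas phase.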